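Take the step as drawn: `c1n[cH:7][n:2][n:1][cH:8]1.c1cncc(C[C:3]#[CH:4])c1>>c1cncc(C[c:3]2[cH:8]cn[cH:7][cH:4]2)c1.[N:1]#[N:2]`. The left-hand molecule is a six-membered ring with three nitrogen atoms. C8 and C7 each bear one hydrogen and no other group outside the ring. C8 is bonded to N1 and C7 to N2; N1 and N2 are neighbours, so these two nitrogens lie between C8 and C7 on one side of the ring. On the other side stand an unlabelled ring carbon and the third nitrogen, which is bonded to C7. In the right-hand molecule, C4 is the alkyne end with its hydrogen, and C3 bears a methylene group that links it to a pyridine ring. What has to change? C8-C3 and C7-C4 form, C8-N1 and N2-C7 break, and N1 and N2 leave as dinitrogen. The saddle point of this step and the minima on both sides were optimised at B3LYP-D3(BJ)/def2-SVP; every other level below is a single point on those structures.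

The step drawn here, read from left to right, is a Diels-Alder reaction of a triazine or pyridazine with an alkyne in which dinitrogen leaves in the same kinetic step. From the saddle point the path followed at this level leads down to the aromatic ring and dinitrogen; at the bicyclic adduct's geometry, far below the saddle point, it crosses a nearly flat shelf, falling only a little, without stopping at a minimum: on this path cycloaddition and loss of dinitrogen are one step.

Two questions remain open: how high is that saddle point, and how much of the figure depends on the level? The level is B3LYP-D3(BJ)/def2-SVP in the gas phase, the energies are given in electronic energy and a barrier is counted from the separated molecules, unless something else is named. The reference figure is an 18.4 kcal/mol barrier above the separated molecules, in electronic energy at B3LYP-D3(BJ)/def2-SVP in the gas phase. What of the whole step, from the two molecules to the new ring and dinitrogen? For that the calculation has a reaction energy that comes to -99.9 kcal/mol between the separate, relaxed molecules of the two sides, in electronic energy at B3LYP-D3(BJ)/def2-SVP in the gas phase.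

Now the other levels, one at a time. What does B3LYP/def2-SVP give, with the basis set of the reference? Its single point yields a 28.5 kcal/mol barrier above the separated molecules, in electronic energy at B3LYP/def2-SVP//B3LYP-D3(BJ)/def2-SVP in the gas phase. For the whole step it returns a reaction energy that comes to -96.4 kcal/mol between the separate, relaxed molecules of the two sides, in electronic energy at B3LYP/def2-SVP//B3LYP-D3(BJ)/def2-SVP in the gas phase. With B3LYP-D3(BJ)/def2-SVP as the reference, B3LYP/def2-SVP//B3LYP-D3(BJ)/def2-SVP gives a barrier, counted from the separated molecules, that is 10.1 kcal/mol higher, in electronic energy in the gas phase.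

And when the basis set changes? Next comes B3LYP/6-31G(d). Here the saddle point stands at a 26.9 kcal/mol barrier above the separated molecules, in electronic energy at B3LYP/6-31G(d)//B3LYP-D3(BJ)/def2-SVP in the gas phase. The two sides are separated by a reaction energy that comes to -96.5 kcal/mol between the separate, relaxed molecules of the two sides, in electronic energy at B3LYP/6-31G(d)//B3LYP-D3(BJ)/def2-SVP in the gas phase. With B3LYP-D3(BJ)/def2-SVP as the reference, B3LYP/6-31G(d)//B3LYP-D3(BJ)/def2-SVP gives a barrier, counted from the separated molecules, that is 8.5 kcal/mol higher, in electronic energy in the gas phase.

What happens if that basis set stays and the functional changes? The answer from M06-2X/6-31G(d) is a 19.1 kcal/mol barrier above the separated molecules, in electronic energy at M06-2X/6-31G(d)//B3LYP-D3(BJ)/def2-SVP in the gas phase. Beside it stands a reaction energy that comes to -101.2 kcal/mol between the separate, relaxed molecules of the two sides, in electronic energy at M06-2X/6-31G(d)//B3LYP-D3(BJ)/def2-SVP in the gas phase. With B3LYP-D3(BJ)/def2-SVP as the reference, M06-2X/6-31G(d)//B3LYP-D3(BJ)/def2-SVP moves the barrier, counted from the separated molecules, by no more than 0.7 kcal/mol, in electronic energy in the gas phase: the two values count as about the same.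

Two levels remain, each with a basis set of its own. What does ωB97X-D/6-311+G(d,p) say? The computed values are a 22.7 kcal/mol barrier above the separated molecules, in electronic energy at ωB97X-D/6-311+G(d,p)//B3LYP-D3(BJ)/def2-SVP in the gas phase and a reaction energy that comes to -101.4 kcal/mol between the separate, relaxed molecules of the two sides, in electronic energy at ωB97X-D/6-311+G(d,p)//B3LYP-D3(BJ)/def2-SVP in the gas phase. With B3LYP-D3(BJ)/def2-SVP as the reference, ωB97X-D/6-311+G(d,p)//B3LYP-D3(BJ)/def2-SVP gives a barrier, counted from the separated molecules, that is 4.3 kcal/mol higher, in electronic energy in the gas phase.

And ωB97M-V/def2-TZVP, the last one to ask? The single point on the same structures brings a 22.2 kcal/mol barrier above the separated molecules, in electronic energy at ωB97M-V/def2-TZVP//B3LYP-D3(BJ)/def2-SVP in the gas phase, along with a reaction energy that comes to -101.6 kcal/mol between the separate, relaxed molecules of the two sides, in electronic energy at ωB97M-V/def2-TZVP//B3LYP-D3(BJ)/def2-SVP in the gas phase. With B3LYP-D3(BJ)/def2-SVP as the reference, ωB97M-V/def2-TZVP//B3LYP-D3(BJ)/def2-SVP gives a barrier, counted from the separated molecules, that is 3.8 kcal/mol higher, in electronic energy in the gas phase.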